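`C[C@H:1]1[CH:8]=[C:2](C=O)[CH2:5][C:3]1=[O:6]>>C/[CH:1]=[CH:8]/[C:2](C=O)=[CH2:5].[C-:3]#[O+:6]`

`C[C@H:1]1[CH:8]=[C:2](c2cccc([N+](=O)[O-])c2)[CH2:5][C:3]1=[O:6]>>C/[CH:1]=[CH:8]/[C:2](c1cccc([N+](=O)[O-])c1)=[CH2:5].[C-:3]#[O+:6]`

As drawn, from left to right, either reaction is a cheletropic loss of carbon monoxide from a cyclic ketone to a diene.

Common to the formyl member and the 3-nitrophenyl member is a five-membered carbon ring that holds a ketone, one ring double bond and a methyl group on a stereocentre. Going round the ring, C3 carries the ketone oxygen O6 and is bonded to C1 and C5. C1 bears the methyl group and one hydrogen and is bonded to C8. C8 carries one hydrogen and is double-bonded to C2, and C5, a methylene carbon, links C2 to C3. In both members C1-C3 and C5-C3 break, and no new bond links atoms that were apart. C3 leaves with O6 as carbon monoxide, and C3-O6 rises to a triple bond. Within the remaining four-carbon chain, C1-C8 rises to a double bond, C2-C5 rises to a double bond, and C8-C2 drops to a single bond. The one group that is changed stands on C2: a formyl group in the formyl member, and in the 3-nitrophenyl member a benzene ring joined to C2 that carries a nitro group at the meta position. C2 is outside both breaking bonds, directly bonded to C5 and two bonds from C1 by way of C8. The second product is an open-chain diene: the methyl group stays on C1, the changed group stays on C2, and C5 ends the chain as a methylene carbon.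

The numbers compared are electronic energies at B3LYP-D3(BJ)/def2-SVP; the energies in both media rest on the geometries optimised in the gas phase; either member's barrier starts from the reactant at its lowest located minimum; a gap is called only where it is larger than 1.0 kcal/mol. For the formyl member the barrier in the gas phase is 49.6 kcal/mol, for the 3-nitrophenyl member it is 52.6 kcal/mol; the gap is 3.0 kcal/mol, and the lower barrier is the formyl member's. In a conductor-like polarizable continuum model of acetonitrile one finds a barrier of 51.4 kcal/mol for the formyl member and of 54.8 kcal/mol for the 3-nitrophenyl member; the formyl member's is the lower by 3.4 kcal/mol. With the change of medium the formyl member's barrier moves by +1.8 kcal/mol and the 3-nitrophenyl member's by +2.2 kcal/mol; the gap between the two, counted as the 3-nitrophenyl member's barrier less the formyl member's, changes from +3.0 kcal/mol to +3.4 kcal/mol, by 0.4 kcal/mol. Taking the counted pairs of the class together, 320 pairs of 264 reactions, a gap moves by 0.3 kcal/mol in the median where a barrier moves by 2.0 kcal/mol (sizes alone), and by 0.6 kcal/mol or less in eight pairs of ten; 131 of the pairs have a gap that is called in the gas phase: in the conductor-like model of acetonitrile the order is kept in 116 of these, turned round in none and too close to call in 15; the count takes in this pair too. As for a further pair of this class, carry the gap over from the gas phase to the conductor-like model of acetonitrile unchanged and allow 0.6 kcal/mol, which covers eight cases of ten; a single barrier is another matter: its median move, 2.0 kcal/mol, is at least twice the gap's, 0.3 kcal/mol; the 0.6 kcal/mol comes from the spread of the gaps' moves and says nothing of the error of the continuum model. Worked on this pair: a move of 0.4 kcal/mol, within the allowance of 0.6 kcal/mol; the pair's order holds: the formyl member has the lower barrier in the gas phase and in the conductor-like model of acetonitrile.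

How often such an estimate holds was counted on some computed cases of the class; for further cases it may hold less often.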